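`Fc1ccc([C:7]#[N+:1][CH2-:4])cc1.c1coc(C[C:2]#[CH:6])n1`

I have to make two bonds, C7-C2 and C4-C6, in `Fc1ccc([C:7]#[N+:1][CH2-:4])cc1.c1coc(C[C:2]#[CH:6])n1>>Fc1ccc([C:7]2=[N:1][CH2:4][CH:6]=[C:2]2Cc2ncco2)cc1`. No bond breaks as drawn. C2-C6 and N1-C7 are each drawn triple on the left and double on the right. C7 carries the fluorinated benzene ring, and C2 carries the methylene arm of the other ring. C4 is the methylene end with the formal minus charge, N1 has the formal plus, and C6 is the terminal alkyne carbon. The new ring closes through C7, N1, C4, C6 and C2.

As drawn, from left to right, this step is a 1,3-dipolar cycloaddition of a nitrile ylide to an alkyne.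

Three things are open for me. How high is the barrier? How much does that height depend on the kind of energy I quote? From where do I start the count? I take them in turn.

I need a convention before any number. The level here is ωB97M-V/def2-TZVP//B3LYP-D3(BJ)/def2-SVP in the gas phase and the kind of energy electronic energy, save where another is named; a barrier is measured from the separated molecules. My base value is a 5.5 kcal/mol barrier at ωB97M-V/def2-TZVP//B3LYP-D3(BJ)/def2-SVP in the gas phase, in electronic energy, above the separated molecules.

Now I walk through the kinds of energy, one at a time. Zero-point energy is the vibrational energy a molecule keeps even in its lowest state. With it I reach a 6.3 kcal/mol barrier at ωB97M-V/def2-TZVP//B3LYP-D3(BJ)/def2-SVP in the gas phase, in electronic energy with zero-point energy, above the separated molecules. Enthalpy is my next stop, with a 6.0 kcal/mol barrier at ωB97M-V/def2-TZVP//B3LYP-D3(BJ)/def2-SVP in the gas phase, in enthalpy, above the separated molecules. Free energy comes after that, and I write down a 19.5 kcal/mol barrier at ωB97M-V/def2-TZVP//B3LYP-D3(BJ)/def2-SVP in the gas phase, in free energy (harmonic, 1 atm), above the separated molecules. Going from electronic energy to free energy (harmonic, 1 atm) at B3LYP-D3(BJ)/def2-SVP in the gas phase raises the barrier, counted from the separated molecules, by 14.0 kcal/mol. Then I change the treatment of the low modes and arrive at a 20.5 kcal/mol barrier at ωB97M-V/def2-TZVP//B3LYP-D3(BJ)/def2-SVP in the gas phase, in free energy (low modes after Grimme, 1 atm), above the separated molecules. The standard state is the last thing I touch. Here I note a 17.6 kcal/mol barrier at ωB97M-V/def2-TZVP//B3LYP-D3(BJ)/def2-SVP in the gas phase, in free energy (harmonic, 1 M), above the separated molecules. With the low modes treated the other way I note an 18.6 kcal/mol barrier at ωB97M-V/def2-TZVP//B3LYP-D3(BJ)/def2-SVP in the gas phase, in free energy (low modes after Grimme, 1 M), above the separated molecules.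

I am done with the kinds. Now the zero. I move my count to the other starting point. I write a 12.6 kcal/mol barrier at ωB97M-V/def2-TZVP//B3LYP-D3(BJ)/def2-SVP in the gas phase, in electronic energy, above the complex of the two partners. I add one entry beside it, a 13.9 kcal/mol barrier at ωB97M-V/def2-TZVP//B3LYP-D3(BJ)/def2-SVP in the gas phase, in free energy (low modes after Grimme, 1 atm), above the complex of the two partners.

How far apart do my two zeros lie? Counted from the complex of the two partners the barrier in electronic energy at B3LYP-D3(BJ)/def2-SVP in the gas phase is 9.0 kcal/mol higher than counted from the separated molecules. One caution: in a basis of this size each partner borrows the other's basis functions once the two are close, which lowers the complex and the transition state by a few kcal/mol against the separated molecules (basis-set superposition).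

Where does the step lead? The step shows a reaction energy of -90.0 kcal/mol at ωB97M-V/def2-TZVP//B3LYP-D3(BJ)/def2-SVP in the gas phase, in electronic energy, between the minima at the two ends of the path. I record a reaction energy of -85.1 kcal/mol at B3LYP-D3(BJ)/def2-SVP in the gas phase, in electronic energy, between the minima at the two ends of the path.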